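Which groups sit at the reacting atoms? The alkyne `CC(C)(C)OC[C:4]#[CH:6]` is terminal: C6 carries one hydrogen, and C4 carries a methylene group whose oxygen bears a tert-butyl group. In the partner `C[S:9][OH:1]`, S9 bears a methyl group and O1, and O1 bears H1. The step as drawn is `CC(C)(C)OC[C:4]#[CH:6].C[S:9][OH:1]>>CC(C)(C)OC/[CH:4]=[CH:6]/[S@:9](C)=[O:1]`.

As drawn, from left to right, this step is a syn addition of a sulfenic acid to an alkyne over five centres, giving the vinyl sulfoxide.

Which bonds change? Two bonds form and one breaks. The O1-H1 bond breaks, and H1 passes to the internal alkyne carbon as the new C4-H1 bond. The C6-S9 bond forms in the same step, joining the terminal alkyne carbon to sulfur. C4-C6, drawn triple in the alkyne, is drawn double in the product.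

What is new in the product `CC(C)(C)OC/[CH:4]=[CH:6]/[S@:9](C)=[O:1]`? C4 now bears the former H1 beside its methylene group, and C6 bears S9 beside its own hydrogen. S9 carries O1 as a sulfoxide oxygen, drawn with a double bond. S9 and the methylene group stand on opposite sides of the new alkene as drawn.

Both barriers are electronic energies in the gas phase, counted from the separated molecules, on geometries from B3LYP-D3(BJ)/def2-SVP.

-0.6 kcal/mol: by so much this step's barrier moves from M06-2X/def2-TZVP, 13.4 kcal/mol, to ωB97M-V/def2-TZVP, 12.8 kcal/mol. In its class 338 steps are computed alike, median move -0.6 kcal/mol; between -1.1 kcal/mol and -0.3 kcal/mol fall eight of ten moves: this step lies inside that span. The class's median added to the barrier at M06-2X/def2-TZVP estimates the barrier at ωB97M-V/def2-TZVP for a next step computed alike, 0.5 kcal/mol being the allowance: in eight of ten cases or more a counted step stayed within the allowance. This step's own barriers, 13.4 kcal/mol at M06-2X/def2-TZVP and 12.8 kcal/mol at ωB97M-V/def2-TZVP, differ by 0.6 kcal/mol; adding the median gives 12.8 kcal/mol and leaves 0.0 kcal/mol: within the allowance. This step is itself among the 338 steps counted.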